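The step is drawn as `Br[C:3]#[N+:9][O-:8].C[C:4](C1CC1)=[CH2:6]>>C[C@:4]1(C2CC2)[O:8][N:9]=[C:3](Br)[CH2:6]1`. On the left, C3 carries a bromine atom and a triple bond to N9, and N9 bears O8, which holds the formal negative charge. In the other molecule, C4 carries a methyl group and a cyclopropyl group, while C6 is a plain methylene end, joined to C4 by the double bond.

The step drawn here, read from left to right, is a 1,3-dipolar cycloaddition of a nitrile oxide to an alkene.

Partner A is `[O-:8][N+:9]#[C:3]Br`, which bears C3, O8 and N9, and partner B is `[CH2:6]=[C:4](C)C1CC1`, which bears C4 and C6. Two new bonds have to form, C3-C6 and O8-C4, and they close a ring of five atoms. C3-N9 drops to a double bond, and C6-C4 drops to a single bond.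

What can be foreseen from these structures alone? The forecaster reasoned that the methyl and cyclopropyl groups on C4 would hold O8 back. C3-C6 should then be further along than O8-C4 at the transition state. The forecaster guessed a separate length for each of the two forming bonds. As for the height of the barrier, the forecaster reasoned that the bromine on C3 would help the addition. It thought that the two groups on C4 would add a cost at the oxygen end. It judged that these two effects should roughly balance.

Now to the transition state, where the reacting atoms form a ring of five atoms. The optimised structure has 2.28 Å for C3-C6 and 2.55 Å for O8-C4 at the transition state. The finished ring has C3-C6 at 1.50 Å at the product end of the path and O8-C4 at 1.48 Å. For the forming bond at the methylene end, the blind forecast of 2.18 Å for C3-C6 at the transition state turned out 0.10 Å too short, which counts as a hit. The forecast of 2.45 Å for O8-C4 turned out 0.10 Å too short, which counts as a hit.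

By bond order is meant the Wiberg bond order in the IAO basis, by charge the IAO charge, at B3LYP-D3(BJ)/def2-SVP. How far has each forming bond come? The saddle point shows C3-C6 with a bond order of 0.24 at the transition state and O8-C4 with a bond order of 0.14. C3-C6 has made 24% of its change in bond order, and O8-C4 has made 16% of its change in bond order. The blind forecast that C3-C6 would be further along than O8-C4 at the transition state has the numbers leaning in its favour: they put C3-C6 ahead, though not by enough on every measure for a firm call. The three other ring bonds show C3-N9 with a bond order of 2.09 at the transition state, C6-C4 with a bond order of 1.65 and O8-N9 with a bond order of 1.41. The two forming bonds have made 20% of their change in bond order on average, and this is an early transition state. The path runs in one stage.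

Which partner gives electrons at this point? Partner B has given up 0.09 e of charge at the transition state, and partner A has taken up 0.09 e of charge at the transition state.

The energies come next. The setting, unless another is named: electronic energy, ωB97M-V/def2-TZVP//B3LYP-D3(BJ)/def2-SVP, the gas phase, with a barrier measured from the separated molecules. What does it cost to bend each partner into shape? For the molecule bearing the bromine, the calculation gives an electronic distortion energy of partner A of 12.9 kcal/mol at B3LYP-D3(BJ)/def2-SVP in the gas phase. The alkene side needs an electronic distortion energy of partner B of 3.0 kcal/mol at B3LYP-D3(BJ)/def2-SVP in the gas phase. Against these costs stands an electronic interaction energy of -11.8 kcal/mol between the two distorted partners at the transition state at B3LYP-D3(BJ)/def2-SVP in the gas phase.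

How high is the barrier, then? The climb from the two molecules comes out as a 9.3 kcal/mol barrier above the separated molecules, in electronic energy at ωB97M-V/def2-TZVP//B3LYP-D3(BJ)/def2-SVP in the gas phase. The blind forecast of 12.5 kcal/mol for the barrier in electronic energy above the separated molecules at ωB97M-V/def2-TZVP//B3LYP-D3(BJ)/def2-SVP in the gas phase turned out 3.2 kcal/mol too high. Where the step ends is the last question, and the computed answer is a -61.8 kcal/mol reaction energy between the separate, relaxed molecules of the two sides, in electronic energy at ωB97M-V/def2-TZVP//B3LYP-D3(BJ)/def2-SVP in the gas phase.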